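Begin at the reactant end of the path, before any bond has started to change. Take the whole step as drawn, with its reacting atoms labelled: `CNC(=O)[C:2](/[CH:3]=[CH:6]/CCC[CH:4]=[CH2:5])=[CH2:9]>>CNC(=O)[C:2]1=[CH:3][C@@H:6]2CCC[C@@H:4]2[CH2:5][CH2:9]1`. The step drawn here, read from left to right, is an intramolecular Diels-Alder reaction.

What do you have on the left? You have one open chain, and every reacting atom belongs to it. Four carbons in a row form the conjugated part: C9, C2, C3 and C6. Read along them and you meet the double bond C2-C9, the single bond C3-C2 and the double bond C6-C3. At the other end of the chain sits a separate double bond, C4-C5. What links the two parts? Three methylene groups in a row, running from C6 to C4.

Now look at what each reacting atom carries. C9 is a terminal methylene carbon with two hydrogens. C2 bears the amide group, attached through its carbonyl carbon, and the nitrogen of that group carries one methyl group and one hydrogen. C3 has a single hydrogen. C6 has one hydrogen and the methylene tether. C4 has one hydrogen and the other end of that tether. C5 is again a terminal methylene carbon with two hydrogens.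

Which bonds change? Two bonds form, C6-C4 and C9-C5, and you can see that no bond breaks. C2-C9 drops to a single bond. C6-C3 drops to a single bond. C4-C5 drops to a single bond. C3-C2 rises to a double bond, and it is the one carbon-carbon double bond left in the product.

So what stands on the right? A six-membered ring holds C2, C3, C6, C4, C5 and C9. The three methylene groups, with C6 and C4, close a five-membered ring, and the two rings share the bond C6-C4. Both C6 and C4 keep their hydrogens and are stereocentres as drawn. C5 and C9 are now methylene members of the ring. The amide group stays on C2, which is now a ring alkene carbon next to C3.

How far along the path from this chain to these two rings does the saddle point stand?

How far a bond has come means the share that it has made of its change in Wiberg bond order between the path's two ends; energies are electronic, at B3LYP-D3(BJ)/def2-SVP, in the gas phase, counted from the minimum at the reactant end of the path. The step has a barrier of 16.2 kcal/mol and a reaction energy of -39.7 kcal/mol. The saddle point in numbers: C6-C4 2.42 Å (bond order 0.27) and C9-C5 2.14 Å (bond order 0.41). There the two forming bonds have come 34% of their way on the mean; in its class, 166 steps computed alike, the median is 35% and eight of ten lie between 33% and 38%: this step lies at the lower edge of that span, within a point of its end. Of these steps the half with a reaction energy of -36.3 kcal/mol or under has its saddle points at a median of 34%, the other half at 37%: in this class the bonds have come less far at the saddle points of the more downhill steps; this step is of the more downhill half. Its class beside two others computed alike, in the order of their median reaction energies; each gives that median and the median of how far the bonds have come at the saddle points: this step's own class, 166 steps: -36.3 kcal/mol, 35%; 142 steps of the kind a loss of carbon dioxide from a beta-lactone ([2+2] cycloreversion to an alkene): -14.7 kcal/mol, 59%; 74 steps of the kind a loss of dinitrogen from a 2,5-disubstituted tetrazole to a nitrile imine: +20.4 kcal/mol, 68%. A next step of this step's class has 3 points to allow for around the class's median: eight of ten or more of its steps keep within that; less far the more downhill that next step is.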